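`CC(=O)O[C+]([CH:9]=[CH2:1])[CH:7]=[CH2:8]>>CC(=O)OC1=[CH:7][CH2:8][CH2:1][CH+:9]1`

`CC(C)(C)[C+]([CH:9]=[CH2:1])[CH:7]=[CH2:8]>>CC(C)(C)C1=[CH:7][CH2:8][CH2:1][CH+:9]1`

Taken from left to right as drawn, each of the two reactions is a 4 pi electrocyclic ring closure of a pentadienyl cation.

The acetoxy member and the tert-butyl member share one five-carbon chain: C7 and C9 both hang on a central carbon, and C8 and C1 are the methylene ends. On the left-hand side of each stands an open-chain cation with two vinyl arms and the formal charge on the central carbon. On the right-hand side stands a cyclic cation. Its ring has five carbons. C1-C8 is the new bond, and it closes that ring. C1-C9 drops to a single bond, and C7-C8 drops to a single bond. As drawn, a double bond now joins the central carbon to C7, and the formal charge stands on C9. The one changed group is an acetoxy group, bound through oxygen, in the acetoxy member, and a tert-butyl group, bound through its quaternary carbon, in the tert-butyl member. On both sides it sits on the central carbon, next to C7 and C9; C1 and C8 lie one atom beyond those.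

Both reaction energies are defined alike: the difference between the reactant and the product, each at its lowest located minimum, with the left-hand side subtracted; only the medium changes; the reaction energies stay electronic and at B3LYP-D3(BJ)/def2-SVP; two reaction energies within 1.0 kcal/mol of each other are too close to call; otherwise the more negative one is named as the lower; structures are not part of the comparison: reactants and products are the gas-phase ones in both media.

The acetoxy member's reaction energy in the gas phase amounts to -9.5 kcal/mol, the tert-butyl member's to -19.5 kcal/mol; the difference comes to 10.0 kcal/mol, and the lower value belongs to the tert-butyl member.

In a conductor-like polarizable continuum model of toluene the acetoxy member shows a reaction energy of -11.4 kcal/mol, the tert-butyl member one of -21.1 kcal/mol; the difference comes to 9.7 kcal/mol, and the lower value belongs to the tert-butyl member.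

The tert-butyl member's reaction energy less the acetoxy member's equals the energy of an exchange on paper, in which the tert-butyl member's reaction runs forwards and the acetoxy member's backwards.

The step from the gas phase to the conductor-like model of toluene changes the reaction energy of the acetoxy member by -1.9 kcal/mol and that of the tert-butyl member by -1.6 kcal/mol; that takes the difference from -10.0 kcal/mol to -9.7 kcal/mol: a change of 0.3 kcal/mol.

For this class the count runs over 46 pairs, which draw on 33 reactions: one reaction energy shifts by 2.6 kcal/mol and a pair's difference by 1.1 kcal/mol (median sizes); in eight pairs out of ten the difference changes by 2.0 kcal/mol at most; a lower member can be named in the gas phase in 44 pairs: in the conductor-like model of toluene the same member is lower in 43, the other in none, and the call is too close in 1; this pair is one of the pairs counted for the class.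

On a further pair from this class, take the difference as it stands in the gas phase and use that value in the conductor-like model of toluene: eight pairs out of ten stay within 2.0 kcal/mol; the lower member stays the lower in 43 of 44 pairs that can be ranked; one reaction energy alone shifts by 2.6 kcal/mol in the median, at least double the 1.1 kcal/mol of a difference; whether the continuum model is right in itself, these counts do not say.

This pair: a change of 0.3 kcal/mol in the difference, within the 2.0 kcal/mol that covers eight pairs in ten; the tert-butyl member stays the lower member, in the gas phase and in the conductor-like model of toluene.

How often such an estimate holds was counted on some computed cases of the class; for further cases it may hold less often.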